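Two bonds have to form in `COC(=O)[C:1](S(C)(=O)=O)=[N+:9]=[N-:4].C[C:2]#[CH:8]>>COC(=O)[C@@:1]1(S(C)(=O)=O)[N:9]=[N:4][C:2](C)=[CH:8]1`: C1-C8 and N4-C2. As drawn, no bond breaks. C1-N9 drops to a single bond, and C8-C2 drops to a double bond. The atoms C1, N9, N4, C2 and C8 close a ring of five atoms, with the ester group and the methylsulfonyl group on C1 and the methyl group on C2. As drawn, from left to right, this step is a 1,3-dipolar cycloaddition of a diazo compound to an alkyne.

How high is the barrier of this step? And does it stay one number once the kind of energy and the starting point of the count are varied?

A height needs a convention. Here the level is ωB97M-V/def2-TZVP//B3LYP-D3(BJ)/def2-SVP in the gas phase, the energies are given in electronic energy and a barrier is counted from the separated molecules, unless something else is named. The step faces a barrier of 21.9 kcal/mol above the separated molecules, in electronic energy at ωB97M-V/def2-TZVP//B3LYP-D3(BJ)/def2-SVP in the gas phase.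

What becomes of that value when vibrations enter the count? Zero-point energy is the vibrational energy that a molecule retains even in its lowest state. Counting it in gives a barrier of 22.8 kcal/mol above the separated molecules, in electronic energy with zero-point energy at ωB97M-V/def2-TZVP//B3LYP-D3(BJ)/def2-SVP in the gas phase. Going from electronic energy to electronic energy with zero-point energy at B3LYP-D3(BJ)/def2-SVP in the gas phase moves the barrier, counted from the separated molecules, by 0.9 kcal/mol: the two values count as about the same.

And with enthalpy? The step then shows a barrier of 22.3 kcal/mol above the separated molecules, in enthalpy at ωB97M-V/def2-TZVP//B3LYP-D3(BJ)/def2-SVP in the gas phase. Going from electronic energy to enthalpy at B3LYP-D3(BJ)/def2-SVP in the gas phase moves the barrier, counted from the separated molecules, by 0.4 kcal/mol: the two values count as about the same.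

Where does free energy put the saddle point? The answer is a barrier of 34.1 kcal/mol above the separated molecules, in free energy (harmonic, 1 atm) at ωB97M-V/def2-TZVP//B3LYP-D3(BJ)/def2-SVP in the gas phase. Going from electronic energy to free energy (harmonic, 1 atm) at B3LYP-D3(BJ)/def2-SVP in the gas phase raises the barrier, counted from the separated molecules, by 12.2 kcal/mol. The treatment of low modes gives a barrier of 34.6 kcal/mol above the separated molecules, in free energy (low modes after Grimme, 1 atm) at ωB97M-V/def2-TZVP//B3LYP-D3(BJ)/def2-SVP in the gas phase. Changing the standard state brings a barrier of 32.2 kcal/mol above the separated molecules, in free energy (harmonic, 1 M) at ωB97M-V/def2-TZVP//B3LYP-D3(BJ)/def2-SVP in the gas phase. With both changes in place, the step shows a barrier of 32.8 kcal/mol above the separated molecules, in free energy (low modes after Grimme, 1 M) at ωB97M-V/def2-TZVP//B3LYP-D3(BJ)/def2-SVP in the gas phase.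

From where is the barrier counted? The step also has a barrier of 28.1 kcal/mol above the complex of the two partners, in electronic energy at ωB97M-V/def2-TZVP//B3LYP-D3(BJ)/def2-SVP in the gas phase. The free-energy counterpart is a barrier of 30.5 kcal/mol above the complex of the two partners, in free energy (harmonic, 1 atm) at ωB97M-V/def2-TZVP//B3LYP-D3(BJ)/def2-SVP in the gas phase.

How far apart do the two zeros lie? Counted from the complex of the two partners the barrier in electronic energy at B3LYP-D3(BJ)/def2-SVP in the gas phase is 8.9 kcal/mol higher than counted from the separated molecules. The depth of the complex is no sharp number here: in a double-zeta basis close partners borrow each other's basis functions, and that lowers both the complex and the transition state by a few kcal/mol against the separated molecules.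

Where does the step lead, once the ring `COC(=O)[C@]1(S(C)(=O)=O)C=C(C)N=N1` stands? The path has a reaction energy that comes to -37.6 kcal/mol between the minima at the two ends of the path, in electronic energy at B3LYP-D3(BJ)/def2-SVP in the gas phase. The step shows a reaction energy that comes to -38.8 kcal/mol between the minima at the two ends of the path, in electronic energy at ωB97M-V/def2-TZVP//B3LYP-D3(BJ)/def2-SVP in the gas phase.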